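How high is the climb in this step, and where does it finish?

The step as drawn: `c1c(cc(-c2csc([c:2]2)N(C[CH:7]=[CH2:3])C(=O)[C@@H](c2ccc(cc2)S(CC)(=O)=O)NC(C)=O)c(c1F)OC)C#N>>N([C@@H](C(=O)N1C[CH:7][CH2:3][c:2]2c(csc12)-c1cc(C#N)cc(c1OC)F)c1ccc(S(=O)(CC)=O)cc1)C(=O)C`.

Read the left side carefully. C2 sits in the sulfur-containing five-membered ring, carries no hydrogen, and is the radical centre as drawn. One ring neighbour of C2 bears the aryl group with its cyano, fluoro and methoxy substituents. The other ring neighbour bears the amide nitrogen. That nitrogen also carries the allyl group, in which C7 is the inner alkene carbon and C3 the terminal methylene. The acyl side of the amide holds the acetamido group and the ethylsulfonyl-bearing benzene ring; neither is bonded to a reacting atom.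

What has to change? C3-C2 forms. C3-C7 falls to a single bond. On the right side, C7 carries the radical as drawn, and it now sits in the new ring.

The step is an attack of an aryl radical on an allyl group that closes a six-membered ring.

Two geometric questions come next. How far apart are C3 and C2 at the saddle point, and how much has C3-C7 stretched there?

The open structure has C3-C7 of length 1.32 Å at the path's start. The saddle point shows C3-C2 of length 2.31 Å at the saddle point and a C3-C7 distance of 1.35 Å at the transition state. The ring-closed structure has C3-C7 of length 1.49 Å at the end of the path and a C3-C2 distance of 1.50 Å in the path's last minimum.

Now the energies: the zero is the path's first minimum, in gas-phase electronic energy. Both geometries and energies are those of a neural network potential named OrbMol v2.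

The climb to the saddle point comes out as a barrier of 5.6 kcal/mol. And where does the step finish? The calculation assigns it a reaction energy that comes to -39.8 kcal/mol between the two end minima. The barrier belongs to one initial conformer. The potential was fitted to ωB97M-V with def2-TZVPD.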